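In the step `[Pd+:4]([c:1]1c(nc2c(cc(cn2)C(N[C@H]2CC[C@@H](CC2)C(C)(C)O)=O)c1)C1CC1)(<-[P:2](C(C)(C)C)(C(C)(C)C)C)<-[OH:6][B-:3]1(OCCO1)[c:5]1ccc(F)cc1>>[Pd:4](<-[OH:6][B:3]1OCCO1)([c:1]1cc2c(ncc(C(=O)N[C@H]3CC[C@H](C(C)(O)C)CC3)c2)nc1C1CC1)(<-[P:2](C(C)(C)C)(C)C(C)(C)C)[c:5]1ccc(cc1)F`, the bond Pd4-C5 is completed, and C5-B3 is lost. What happens here is an aryl transfer from boron to palladium (a transmetalation). At the start C5 is bound to B3 and already reaches the fourth site on Pd4. C5 belongs to a para-fluorophenyl ring, and B3 also holds the hydroxyl oxygen O6, which bridges to Pd4, and the two oxygens of an ethylene glycol ring. Pd4 further carries C1 of a cyclopropyl-bearing naphthyridine, whose amide leads to a cyclohexane with a hydroxy-isopropyl group. P2 belongs to di-tert-butylmethylphosphine. The origin of energies and geometries is the neural network potential OrbMol v2.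

The forecaster read the start as a contact pair, a cationic palladium tied through the bridging O6 to an anionic boronate. With C5 already leaning on Pd4 opposite P2, it judged much of the approach paid for, leaving the electron pair of the C5-B3 bond to shift onto the metal through a compact ring of Pd4, O6, B3 and C5. It took the charge separation, the nucleophilicity of the fluoroaryl group, only slightly below that of phenyl, and the readiness of the glycol-held boron to relax as reasons for a modest barrier, lower than for a fully open precursor. Against this it weighed the influence of the phosphine opposite C5 and the loss of aromatic contact as the ipso carbon pivoted. It placed the saddle point early to central, with the forming bond already approaching a real bond and the breaking bond clearly stretched. The end, it reasoned, neutralised the charge and gained a strong palladium-aryl bond and a planar, oxygen-stabilised boron, with the dative O6 contact as the only weak link, and the step looked clearly downhill.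

The potential stands in for ωB97M-V with def2-TZVPD. Pd4-C5 passes from 2.34 Å before the step to 2.14 Å at the transition state and to 2.03 Å after the step. Before the step C5-B3 is 1.64 Å, at the transition state 1.98 Å. The guess for the forming bond at the saddle point, 2.21 Å, was 0.07 Å too long, and the guess of 1.90 Å for the breaking bond at the saddle point lay 0.08 Å too short. Around Pd4, C5 faces P2 and O6 faces C1 in the transition state. At the saddle point the sum of the three oxygen-boron-oxygen angles at B3 comes to 341°; it is 325° before the step and 360° after the step. The angle C5-Pd4-O6 passes from 69° before the step to 79° in the transition state and to 86° after the step. Pd4-C1 keeps the value 1.98 Å from start to end, and Pd4-P2 is 2.29 Å before the step, 2.35 Å in the transition state and 2.42 Å after the step.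

Gas-phase electronic energy is meant, measured from the starting form. The calculation yields a climb of 10.4 kcal/mol to the saddle point. The barrier rests on one starting conformer. The guess for the barrier, 9.0 kcal/mol, ended up 1.4 kcal/mol too low. The end lies 3.3 kcal/mol below the start, which leaves a barrier of 13.7 kcal/mol for the way back. The guess of -17.0 kcal/mol for the end minus the start turned out 13.7 kcal/mol too low. Only this step of the cycle was computed.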